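One bond has to be made and one broken in `COC[C:8]1=[CH:9][CH:4]=[CH:7][C@H:3]1[B:2](C)C>>COC[C:8]1=[CH:3][C@H:7]([B:2](C)C)[CH:4]=[CH:9]1`: B2-C7 forms and B2-C3 breaks. The step drawn here, read from left to right, is a [1,5]-sigmatropic shift of a boryl group around a cyclopentadiene ring. The reactant is a five-membered carbon ring whose atoms run C8, C9, C4, C7, C3 and back to C8. Its two double bonds are C9-C8 and C7-C4, and the single bond C4-C9 joins them. C3 is the one saturated ring carbon: it bears a hydrogen and the boron atom B2 beside its two ring neighbours, C7 and C8, and it is a stereocentre as drawn. B2 carries two methyl groups in addition to C3 and has no formal charge. C8 has no hydrogen and carries a methoxymethyl group, attached through the methylene carbon of that group. C9, C4 and C7 each bear one hydrogen. The new partner of boron is C7, the neighbour of C3 that bears a hydrogen; the other neighbour, C8, forms no bond to boron. No bond of the methoxymethyl group or of the two methyl groups on boron changes. Four ring bonds change their order in the same step. C3-C8 rises to a double bond, and C4-C9 rises to a double bond. C7-C4 drops to a single bond, and C9-C8 drops to a single bond. New in the product is the saturated carbon C7, a stereocentre as drawn, which bears a hydrogen and the dimethylboryl group and has C3 and C4 as its ring neighbours. C3 now bears one hydrogen and stands between C7 and C8, to which it has its new double bond, and the carbon ring remains five-membered.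
Both barriers count from the reactant at its lowest located minimum, at B3LYP-D3(BJ)/def2-SVP, with geometries and harmonic frequencies of that level, as an ideal gas at 298.15 K and 1 atm; in this class one molecule passes through the saddle point. A Gibbs free energy of activation adds to the electronic barrier the changes in zero-point energy, thermal enthalpy and, times minus the temperature, entropy. In electronic energy 6.4 kcal/mol, in free energy 6.3 kcal/mol: this reaction's correction comes to -0.1 kcal/mol. 46 reactions counted for the class: a median correction of +0.8 kcal/mol, four in five between +0.3 kcal/mol and +1.2 kcal/mol; here it lies under that range. A margin of 0.5 kcal/mol around the electronic barrier plus 0.8 kcal/mol took in at least four in five of these reactions: keep it for a further reaction. 6.4 kcal/mol plus 0.8 kcal/mol makes 7.2 kcal/mol; computed: 6.3 kcal/mol; the gap, 0.9 kcal/mol, lies outside the margin.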